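`N#CC[C@@H:7]1[C:1](=O)[CH:9]=[C:5]1Cl`

Both molecules are drawn as four-membered rings. In each, C1 carries the carbonyl oxygen, C5 carries the chlorine, C9 carries a hydrogen, and C7 carries a hydrogen and the group that varies. That group is cyanomethyl in `N#CC[C@@H:7]1[C:1](=O)[CH:9]=[C:5]1Cl`, joined through a carbon, and phenoxy in `O=C1C=C(Cl)[C@@H]1Oc1ccccc1`, joined through oxygen.

Which bonds change? C1-C7 breaks, C1-C9 rises to a double bond, C5-C7 rises to a double bond and C9-C5 drops to a single bond, as in `N#CC[C@@H:7]1[C:1](=O)[CH:9]=[C:5]1Cl>>N#CC/[CH:7]=[C:5](\Cl)[CH:9]=[C:1]=O`. The ring opens to a ketene, with the chlorine still on C5. The one change in the structure stands directly on an atom of the breaking bond.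

What should that group do to the opening? From the structures alone, one would expect the phenoxy oxygen to feed a lone pair into the breaking bond as it stretches. The forecaster reasoned that this donation should speed the opening. It reasoned that the aryl ring would temper the donation a little. The forecaster judged that the saturated carbon of the cyanomethyl group would offer no lone pair and that its remote nitrile would work slightly against the opening. The cyanomethyl member was thought to behave like an ordinary alkyl-substituted ring. The forecaster concluded that the phenoxy member would have the lower barrier and guessed the size of the gap.

For the barriers themselves, unless something else is named, an energy here is an electronic energy at ωB97M-V/def2-TZVP on geometries from B3LYP-D3(BJ)/def2-SVP in the gas phase, and a barrier is counted from the reactant at its lowest located minimum. The blind forecast that the phenoxy member would have the lower barrier holds: the barrier in electronic energy above the reactant at its lowest located minimum at ωB97M-V/def2-TZVP//B3LYP-D3(BJ)/def2-SVP in the gas phase for the phenoxy member, 24.3 kcal/mol, is lower than that for the cyanomethyl member, 25.9 kcal/mol. As to the size of the gap, the blind forecast of 5.0 kcal/mol for the gap by which the phenoxy member would lie below the other, both barriers taken in electronic energy above the reactant at its lowest located minimum at ωB97M-V/def2-TZVP//B3LYP-D3(BJ)/def2-SVP in the gas phase, came out 3.4 kcal/mol too large. With the group on C7 exchanged, the barrier in electronic energy above the reactant at its lowest located minimum at ωB97M-V/def2-TZVP//B3LYP-D3(BJ)/def2-SVP in the gas phase of the cyanomethyl member lies 1.6 kcal/mol above that of the phenoxy member. At the level that supplied the geometries, the barrier in electronic energy above the reactant at its lowest located minimum at B3LYP-D3(BJ)/def2-SVP in the gas phase for the cyanomethyl member, 22.6 kcal/mol, is higher than that for the phenoxy member, 19.9 kcal/mol.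

Next come the transition states. The charges are IAO charges and the bond orders are of Wiberg's kind, in the IAO basis, at B3LYP-D3(BJ)/def2-SVP. The bond to ask about comes from the change itself: the group stands on C7, at one end of C1-C7. How far has that bond come? The share of its change in bond order that C1-C7 has made at the transition state of the phenoxy member, 57%, and that at the transition state of the cyanomethyl member, 57%, are about the same. The transition state is central in both members.

Where does the step end? Between the separate molecules, the reaction energy in electronic energy between the separate, relaxed molecules of the two sides at ωB97M-V/def2-TZVP//B3LYP-D3(BJ)/def2-SVP in the gas phase for the phenoxy member, -0.8 kcal/mol, and that for the cyanomethyl member, -1.6 kcal/mol, are about the same.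

What do the two ends of the breaking bond carry at the transition state? Start at the end that holds the changed group: the charge on C7 at the transition state of the phenoxy member, -0.03 e, is more positive than that at the transition state of the cyanomethyl member, -0.23 e. At the carbonyl end of the same bond, the charge on C1 at the transition state of the phenoxy member, 0.37 e, is more negative than that at the transition state of the cyanomethyl member, 0.41 e.

Does the charge on C1 go along with the barrier here?

In this pair the lower barrier in electronic energy above the reactant at its lowest located minimum at ωB97M-V/def2-TZVP//B3LYP-D3(BJ)/def2-SVP in the gas phase goes with the less positive charge on C1 at the transition state.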